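`[CoH:6]<-1(<-[C-:1]#[O+])(<-[P:5](C)(C)C)(<-[CH2:3]=[CH:4]1COC(=O)c1c(C)nc2n(ncc2c1N)CCC1CC1)<-[C-]#[O+]`

The organic partner is an allyl ester, held side-on on Co6 through its alkene C3-C4, and its acid part is a pyrazolopyridine ring with methyl, amino and cyclopropylethyl groups. The step reads `[CoH:6]<-1(<-[C-:1]#[O+])(<-[P:5](C)(C)C)(<-[CH2:3]=[CH:4]1COC(=O)c1c(C)nc2n(ncc2c1N)CCC1CC1)<-[C-]#[O+]>>[Co:6]([C@H:4]([CH3:3])COC(c1c(c2c(nc1C)n(nc2)CCC1CC1)N)=O)(<-[C-]#[O+])(<-[C-:1]#[O+])<-[P:5](C)(C)C`. C3 is the terminal carbon of the alkene, and C4 carries the methylene arm that leads to the ester oxygen. Besides the alkene and H6, in the starting complex Co6 carries trimethylphosphine and two carbon monoxide ligands. What happens here is an insertion of an alkene into a cobalt-hydrogen bond that gives the branched alkyl. C3-H6 forms while Co6-H6 and Co6-C3 turn into an agostic contact. On Co6, P5 starts opposite H6, and at the end it still stands opposite H6. The alkene starts turned across the bond from Co6 to H6 and must line up on the way. The neural network potential OrbMol v2 produced the energies and geometries; OrbMol v2 approximates ωB97M-V/def2-TZVPD, and a small network trained at that level on similar steps corrected geometries and energies alike. All three points were calculated as singlets. Only this step of the cycle was calculated. One arrangement of the ligands was computed, and no other reactive group of the molecule was tried.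

The forecaster had the structures, the type of step, the method and a remark on the start, and no number. The forecaster judged H6 fairly hydridic, thanks to the donation from P5, and reasoned that this would help the transfer. It expected the turning of the alkene to cost back-donation from the metal, for which the carbonyls compete, and to add to the barrier. It reasoned that H6 would go to the unsubstituted terminus C3 while C4 stayed on cobalt, with the electron-withdrawing oxygen of the arm helping the metal hold that carbon, although the secondary carbon would be crowded by the phosphine. It judged the large heterocycle too remote to matter beyond weak dispersion contacts. It expected the step to run uphill, as the electron-deficient alkyl loses the donation of the alkene, with the new carbon-hydrogen bond and a possible agostic contact from the new methyl group offsetting much of this. It reasoned that an uphill step meant a somewhat late saddle point, yet with H6 still bridging, as hydrogen migrations on cobalt remain tight, and it expected Co6-H6 to stretch only modestly.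

What does the insertion cost? Gas-phase electronic energy is meant, counted from the first minimum. The calculation gives a barrier of 10.2 kcal/mol. The barrier belongs to one initial conformer. The end lies 5.5 kcal/mol above the start. Zero-point energy is missing from the electronic energies, and a hydrogen moves in this step. For the barrier the forecast stood at 14.0 kcal/mol, 3.8 kcal/mol too high, and the guess for end minus start, 6.0 kcal/mol, came out 0.5 kcal/mol too high.

Where does H6 stand along the way? At the transition state C3-H6 is 1.66 Å, at the end 1.21 Å. For C3-H6 in the transition state the guess stood at 1.65 Å, 0.01 Å too short. At the start Co6-H6 is 1.46 Å, at the transition state 1.49 Å, at the end 1.66 Å. The guess for Co6-H6 in the transition structure, 1.56 Å, came out 0.07 Å too long. What becomes of the alkene carbons? Co6-C3 moves from 2.06 Å at the start to 2.12 Å in the transition state and to 2.15 Å at the end. Co6-C4 passes from 2.08 Å at the transition state to 1.97 Å at the end. At the start C4-C3 is 1.40 Å, at the transition state 1.40 Å, at the end 1.48 Å. And the ligands that stay on the metal? Co6-P5 stands at 2.18 Å in the transition structure, against 2.22 Å at the start and 2.15 Å at the end, and Co6-C1 reads 1.78 Å at the saddle point, against 1.77 Å at the start and 1.82 Å at the end. At the end H6 and C3 are held by Co6 in an agostic contact, which the drawing does not show. The calculation did not choose which carbon ends on cobalt; the drawing set it.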